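`COC(OC)[C:1](/[CH:2]=[N:9]/C)=[N+:7]=[N-:4]`

One bond has to be made, N9-N4, and none has to be broken, in this drawing: `COC(OC)[C:1](/[CH:2]=[N:9]/C)=[N+:7]=[N-:4]>>COC(OC)[c:1]1[cH:2][n:9](C)[n:4][n:7]1`. As drawn, from left to right, this step is a ring closure of an alpha-diazoimine to a 1,2,3-triazole. The starting material is an open chain. N4 is the end nitrogen of the diazo group and carries the formal negative charge, while N7, the middle nitrogen, carries the formal positive charge. The diazo group stands on C1. C1 also carries the dimethoxymethyl group, a carbon with two methoxy groups and one hydrogen, and it is bonded to C2, the imine carbon, which has one hydrogen. N9 is the imine nitrogen, double-bonded to C2, and it bears a methyl group. N9-N4 closes the ring, joining the imine nitrogen to the end of the diazo group. N9-C2 drops to a single bond. C2-C1 gains double-bond character, and C1-N7 drops to a single bond. The product is a five-membered ring of three nitrogens and two carbons, with no formal charges. The three nitrogens stand in a row, and N4 is the middle one. Every barrier is taken from the reactant at its lowest located minimum; barriers are told in electronic energy, at B3LYP-D3(BJ)/def2-SVP; every structure stays as optimised in the gas phase; a solvent model changes the energy alone. From a conductor-like polarizable continuum model of acetonitrile to the SMD (solvation model based on density) continuum model of acetonitrile this step's barrier goes from 8.2 kcal/mol to 7.8 kcal/mol, a shift of -0.4 kcal/mol with the change of model. In the class as counted, 92 steps, this change of model moves the barrier by -0.6 kcal/mol in the median; -0.7 kcal/mol to -0.4 kcal/mol covers eight of ten steps; this step is one of the counted; it lies at the upper edge of that span. With a further step of the class in view, to get the barrier in the SMD model of acetonitrile, take 0.6 kcal/mol off the one in the conductor-like model of acetonitrile; the margin on that is 0.2 kcal/mol (so far does the span reach from its median); the margin takes up the spread of the shift: how near a continuum model comes to a real solvent is another matter. Worked through for this step, 8.2 kcal/mol less 0.6 kcal/mol equals 7.6 kcal/mol, while the SMD model of acetonitrile gives 7.8 kcal/mol, a distance of 0.2 kcal/mol, inside the margin; without the 0.6 kcal/mol of the rule the gap is 0.4 kcal/mol.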